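`CO[c:8]1[cH:4][cH:6]o[cH:3]1.c1csc([CH:9]=[O:2])c1`

I read the drawn structures. One partner is a furan ring with a group on C8: `CO[c:8]1[cH:4][cH:6]o[cH:3]1` in the methoxy member, `Br[c:8]1[cH:4][cH:6]o[cH:3]1` in the bromo member. The other partner is the aldehyde `[O:2]=[CH:9]c1cccs1`, the same in both. C3 and C6 are the two ring carbons bonded to the ring oxygen. Two bonds form: C3-C9 and C6-O2. C8-C4 rises to a double bond. C3-C8, C4-C6 and C9-O2 drop to single bonds. C8 forms no new bond itself. It stands right next to C3, the carbon that takes C9. So the change sits one atom away from a forming bond.

What does the group do? The forecaster reasoned that the methoxy group would push density into the ring. It reasoned that this would raise the occupied frontier orbital of the furan and narrow the gap to the empty orbital of the carbonyl. It expected a larger orbital coefficient on C3, the carbon that bonds to C9. The forecaster thought the bromo group would act mainly as an inductive acceptor and would leave the barrier close to that of the parent furan. The forecaster concluded that the methoxy member would have the lower barrier by a clear margin.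

For what follows, energies are given in electronic energy at ωB97M-V/def2-TZVP//B3LYP-D3(BJ)/def2-SVP in the gas phase, unless something else is named, and a barrier is counted from the separated molecules. The blind forecast that the methoxy member would have the lower barrier holds: the barrier in electronic energy above the separated molecules at ωB97M-V/def2-TZVP//B3LYP-D3(BJ)/def2-SVP in the gas phase for the bromo member, 25.1 kcal/mol, is higher than that for the methoxy member, 19.8 kcal/mol. On the size of the gap, the blind forecast of 3.0 kcal/mol for the gap by which the methoxy member would lie below the other, both barriers taken in electronic energy above the separated molecules at ωB97M-V/def2-TZVP//B3LYP-D3(BJ)/def2-SVP in the gas phase, came out 2.3 kcal/mol too small. From one member to the other, the barrier in electronic energy above the separated molecules at ωB97M-V/def2-TZVP//B3LYP-D3(BJ)/def2-SVP in the gas phase of the bromo member lies 5.3 kcal/mol above that of the methoxy member.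

Now I go inside the transition states. In each member the reacting atoms form a ring of six atoms, endo. I fix my scale here: by bond order is meant the Wiberg bond order in the IAO basis, by charge the IAO charge, at B3LYP-D3(BJ)/def2-SVP. I take C3-C9 now, the bond at the carbon beside the group, and set it against C6-O2. C3-C9 is further along than C6-O2 at the transition state of the methoxy member. How evenly do the two forming bonds change? The synchronicity at the transition state of the bromo member, 0.87, is larger than that at the transition state of the methoxy member, 0.79. I turn to O2, the aldehyde oxygen that takes C6. The charge on O2 at the transition state of the bromo member, -0.47 e, is more positive than that at the transition state of the methoxy member, -0.50 e. What about the carbons and the progress of the forming bonds? The two members are about the same in the mean share of their change in bond order that the two forming bonds have made, the charge on C3, the charge on C6 and the charge on C9, all at the transition state. And where on the path does each saddle point sit? The transition state is central in both members.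

Where does the step end? The reaction energy in electronic energy between the separate, relaxed molecules of the two sides at ωB97M-V/def2-TZVP//B3LYP-D3(BJ)/def2-SVP in the gas phase for the methoxy member, -1.8 kcal/mol, is lower than that for the bromo member, 2.8 kcal/mol. I check the barriers once more on the geometry side: the barrier in electronic energy above the separated molecules at B3LYP-D3(BJ)/def2-SVP in the gas phase for the methoxy member, 19.1 kcal/mol, is lower than that for the bromo member, 24.1 kcal/mol.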